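Let us put both drawings on the board, `C[C@@:9]1(/[C:2](O)=[CH:5]/N)O[CH2:8]1` on the left and `C[C@@:9]12O[CH2:8][C@@:2]1(O)[C@@H:5]2N` on the right, and begin where the forecaster began. The forecaster thought of the small rings that the product would have to carry. It reasoned that a three-membered ring with oxygen would be traded for a four-membered ring with oxygen fused to a three-membered carbon ring. The forecaster judged that the product should sit at a higher energy than the reactant.

Now we read the drawings for ourselves. In the reactant C9 bears a methyl group, the ring oxygen, C8 and C2. C8 is the methylene carbon of the three-membered ring. C2 carries the hydroxyl group and is drawn with a double bond to C5, and C5 carries the amino group. In the product C8 is bonded to C2, C5 is bonded to C9, and C9 and C8 are joined only through the oxygen and through C2. Between the two drawings C9-C8 breaks, C8-C2 forms and C9-C5 forms. C2-C5 drops to a single bond. The four reacting atoms C9, C8, C2 and C5 make up a ring of four at the saddle point.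

We return to the forecaster and its argument. The forecaster argued that the hydroxyl and amino groups would push electron density toward C5 and so help that carbon reach C9, but it was mistaken about the amino group, whose lone pair pushes density toward C2. It reasoned that any cationic character growing on C2 would be eased by the lone pair of the hydroxyl oxygen. The forecaster thought that these helps would count for little, since three bonds would have to reorganise at once on a tiny framework. It pictured the methylene shift as a forced alkyl migration onto a neighbouring carbon. From this the forecaster concluded that the barrier should be very high. It reasoned that the transition state should look like the product and so be late. For the lengths it expected the forming C8-C2 bond to be fairly short, and it expected the breaking C9-C8 bond to be clearly stretched and slightly the longer of the two.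

What does the calculation hold on all this?

The RGD1 data set reports no path followed from this saddle point at a DFT level; it assigned the saddle point to this reaction with a trained classifier. The saddle point and the energies are the set's: electronic energies at B3LYP-D3/TZVP in the gas phase, each side as the set optimised it. Ours, at B3LYP-D3(BJ)/def2-SVP on the set's geometries, are the bond orders (Wiberg, IAO basis) and the IAO charges.

We take the geometry of the four-atom ring before anything else. The calculation gives C9-C5 at 2.54 Å and C8-C2 at 1.93 Å and C9-C8 at 1.85 Å at the transition state. Between the two bonds at the methylene carbon, C9-C8 at the transition state, 1.85 Å, is shorter than C8-C2, 1.93 Å. The bond orders come next on the board: the calculation gives a bond order of 0.41 for C9-C8 at the transition state, a bond order of 0.43 for C8-C2 and a bond order of 0.23 for C9-C5. For the former double bond it gives a bond order of 1.42 for C2-C5.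

How far has each bond come? On the two bonds at C8: C9-C8 has made 58% of its change in bond order, and C8-C2 has made 43% of its change in bond order. On the closure at C5: C9-C5 has made 26% of its change in bond order. Set against its partners, C8-C2 is further along than C9-C5 at the transition state, and at the transition state, C9-C5 is less advanced than C9-C8. As an average, the three forming and breaking bonds have made 42% of their change in bond order on average at the transition state.

The charges on the ring atoms belong to this picture as well. The calculation finds C2 with a charge of 0.16 e and C5 with a charge of -0.11 e. For the two carbons of the old three-membered ring it finds C9 with a charge of 0.02 e and C8 with a charge of 0.02 e.

Now the energies. The calculation gives a 70.1 kcal/mol barrier above the reactant. For the two sides of the step it gives a reaction energy that comes to 24.4 kcal/mol. For the way back it gives a 45.7 kcal/mol reverse barrier above the product.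

We go through the items one by one. On the height: the blind forecast of 68.0 kcal/mol for the barrier was 2.1 kcal/mol too low. On the forming bond at the methylene carbon: the blind forecast of 2.05 Å for C8-C2 at the transition state was 0.12 Å too long, which counts as a hit. On the breaking ring bond: the forecast of 2.12 Å for C9-C8 was 0.27 Å too long. On the look of the saddle point: the blind forecast that the transition state would be late does not hold: the transition state is central.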